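Start with what is drawn. The reactant is `N/[C:3](O)=[CH:1]/[C:6]([CH:2]=O)=[CH2:8]`. C3 carries an amino group and a hydroxyl group and is joined by a double bond to C1, which bears one hydrogen. C1 is bonded to C6. C6 holds two further things: the aldehyde carbon C2 and the terminal methylene C8, the latter through a double bond. The molecule as drawn has no stereocentre.

Both paths start from this structure and change the same bonds. The aldehyde carbon leaves one carbon and lands on another: C6-C2 breaks and C3-C2 forms. C3-C1 drops to a single bond, and C6-C1 rises to a double bond. C6 is then doubly bonded to C1 and to C8, which is an allene unit, and C3 ends up with four different neighbours: the amino group, the hydroxyl group, the aldehyde group and C1. Written out, path 1 is `N/[C:3](O)=[CH:1]/[C:6]([CH:2]=O)=[CH2:8]>>N[C@:3](O)([CH:2]=O)[CH:1]=[C:6]=[CH2:8]`. At the saddle point four of the five labelled atoms form a ring, and one bond outside that ring changes in its computed bond order, though it is drawn alike in reactant and product.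

Where is the fork, then? There is none: the two paths are one and the same reaction, with the product written in different ways. Path 1 ends at `[CH2:8]=[C:6]=[CH:1][C@@:3](N)(O)[CH:2]=O`, drawn with a definite handedness at the new centre C3. Path 2 ends at `C=C=CC(N)(O)C=O`, with the same connectivity and the centre left open. The reaction gives both enantiomers, and any gap between the paths' numbers comes only from the shapes of the structures computed, not from the hand or stereo mark drawn.

From the structures alone, the forecaster reasoned that the starting molecule is achiral and that its two sides would be mirror images of each other. It reasoned that the migrating aldehyde carbon could swing across on either side with equal ease. The two saddle points should then be mirror images of one another and should have equal energy. The forecaster thought that an unspecified centre would simply mean that one or the other mirror form was located. In the forecaster's view the amino and hydroxyl groups would act alike on both sides. The forecaster expected that any leftover gap would come only from slightly different optimised geometries of one stationary point.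

A word on conventions before any energy: what follows is electronic energy at ωB97M-V/def2-TZVP on geometries from B3LYP-D3(BJ)/def2-SVP in the gas phase wherever nothing else is named, with each barrier counted from the minimum at the reactant end of the path. On the two barriers, the blind forecast that the two barriers would come out about the same holds: the barrier in electronic energy above the minimum at the reactant end of the path at ωB97M-V/def2-TZVP//B3LYP-D3(BJ)/def2-SVP in the gas phase on path 1, 86.5 kcal/mol, and that on path 2, 86.5 kcal/mol, are about the same.

The products come next. As for the energy of the allene against the starting diene, the reaction energy in electronic energy between the minima at the two ends of the path at ωB97M-V/def2-TZVP//B3LYP-D3(BJ)/def2-SVP in the gas phase on path 1, 30.6 kcal/mol, and that on path 2, 30.6 kcal/mol, are about the same. At the level of the geometries themselves, path 1 shows a barrier on path 1 of 92.1 kcal/mol in electronic energy above the minimum at the reactant end of the path at B3LYP-D3(BJ)/def2-SVP in the gas phase, and path 2 shows a barrier on path 2 of 92.1 kcal/mol in electronic energy above the minimum at the reactant end of the path at B3LYP-D3(BJ)/def2-SVP in the gas phase.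

Now to the saddle points themselves, where the question is how far the aldehyde carbon has travelled between its old and its new partner. For this, by bond order is meant the Wiberg bond order in the IAO basis, by charge the IAO charge, at B3LYP-D3(BJ)/def2-SVP. In the calculation, at the transition state of path 1, C6-C2 and C3-C2 are about equally far along, and at the transition state of path 2, C6-C2 and C3-C2 are about equally far along. On the place of the saddle point along the way, the transition state is central in both paths. Set side by side in everything else that was looked at, the two paths are about the same in the mean share of their change in bond order that the two forming and breaking bonds have made, the charge on C2, the charge on C6, the charge on C3 and the synchronicity, all at the transition state.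

That leaves the gap between the paths: the barrier in electronic energy above the minimum at the reactant end of the path at ωB97M-V/def2-TZVP//B3LYP-D3(BJ)/def2-SVP in the gas phase of path 2 and that of path 1 lie 0.0 kcal/mol apart, which counts as about the same. On these electronic energies, path 1 and path 2 agree, and as they are the same reaction there is no winner to name.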